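Given `C1CCCN1Cc1cnc(cc1)C[N:3]1CCCC1.C[CH2:8][Br:5]>>c1(cnc(cc1)C[N+:3]1([CH2:8]C)CCCC1)CN1CCCC1.[Br-:5]`, the forecaster reasoned that N3 would attack C8 from the back and expel bromide. The change drawn is a halide displacement at carbon by a tertiary amine. What has to be known here? Three things: how high the barrier is, and how long each of the two changing bonds is at the transition state.

What would fix the height? The forecaster argued that the pyrrolidine nitrogen should be a good nucleophile because its ring ties back the substituents. It judged that the pyridylmethyl substituent would trim that nucleophilicity a little. The methyl group on C8 should raise the barrier compared with a methyl halide. The forecaster assumed that bromide would lower the barrier compared with chloride as the leaving group. It reasoned that two neutral molecules would become an ammonium cation and a bromide anion. It thought the price of separating them would be met almost entirely by attraction within the pair. The forecaster concluded with a single figure for the barrier.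

And the geometry? The forecaster expected a fairly late transition state. It pictured C8-Br5 as well stretched. It expected N3-C8 to be fairly short but noticeably longer than in the product. It reasoned that the tertiary amine and the ethyl group would keep that bond from getting shorter.

A neural network potential named OrbMol v2 yielded the geometries and energies. Energies are gas-phase electronic energy, measured from the separate molecules, where nothing else is named. So how high is the climb? The calculation arrives at a barrier that comes to 21.4 kcal/mol. The blind forecast of 18.0 kcal/mol for the barrier lies 3.4 kcal/mol under the calculated value. The path began from a single starting conformer.

What must be asked of the saddle point itself? Charges and Wiberg bond orders are those of GFN2-xTB. Which way has charge moved between the two reactants? The substrate has given up charge at the saddle point, and the bromoethane has taken up charge at the transition state. How far have the two bonds changed? The computed structure carries N3-C8 with a bond order of 0.31 in the transition state and C8-Br5 with a bond order of 0.57.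

That leaves the distances, and each needs a reference. For the new bond the reference is the product, with N3-C8 of length 1.51 Å at the path's product end. The saddle point has N3-C8 of length 2.06 Å at the transition state. The forecast of 2.08 Å for N3-C8 is 0.02 Å longer than the calculated value.

Now the bond that breaks. Its reference is the reactant, with C8-Br5 measuring 1.96 Å at the start of the path. The computed saddle point has a C8-Br5 length of 2.48 Å at the saddle point. The guess of 2.50 Å for C8-Br5 is 0.02 Å longer than the calculated value. The potential mimics ωB97M-V with def2-TZVPD.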